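In `C1CCC([C:3]2=[CH:7][CH2:8]C[CH2:1]2)C1>>C1CCC([C:3]2=[CH:1]C[CH:8]=[CH:7]2)C1.[H][H]`, which bonds change, and how high is the barrier of this step?

One bond has to be made, H1-H8, and two have to be broken, H1-C1 and C8-H8. Both hydrogens leave carbon and end up bonded to each other, as the dihydrogen molecule on the right of the arrow.

The left side shows where they start. The reactant ring is a cyclopentene with five members: C3, C7, C8, an unlabelled methylene carbon and C1. C3 and C7 share the double bond. C3 also carries the cyclopentyl group, and C7 carries one hydrogen. C1 and C8 each carry two hydrogens: H1 is one of the pair on C1, and H8 is one of the pair on C8. C1 and C8 are both bonded to the unlabelled methylene carbon, which stands between them, so the two hydrogens that pair up start on ring carbons that are one atom apart.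

Taking H1 and H8 away leaves C1 and C8 with one hydrogen each, and the double bonds of the ring have to be redrawn. C1-C3 rises to a double bond. C7-C8 rises to a double bond. C3-C7 drops to a single bond. The product ring is a cyclopentadiene, still with five members, and C3 now stands in the middle of the carbon chain C1, C3, C7, C8. The unlabelled methylene carbon keeps both of its hydrogens and is the one ring atom outside the two double bonds. The cyclopentyl group stays on C3, and its own ring takes no part. Six bonds thus change in this one step, three of them to hydrogen and three in the carbon ring.

What remains is the energy that this reorganisation takes.

Each number in a solvent rests on single points at the gas-phase geometries, in electronic energy at B3LYP-D3(BJ)/def2-SVP, and is set against the gas phase; the barrier is counted from the minimum at the reactant end of the path; up to 0.5 kcal/mol counts as about the same.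

In the calculation the step has a barrier of 61.3 kcal/mol in the gas phase.

The conductor-like model lowers the barrier by 0.8 kcal/mol in acetonitrile and lowers it by 0.4 kcal/mol in toluene: the second counts as about the same as in the gas phase.

SMD lowers the barrier by 0.5 kcal/mol in acetonitrile and leaves it unchanged to the tenth of a kcal/mol in toluene: both count as about the same as in the gas phase.

The conductor-like model and SMD lie within 0.5 kcal/mol of each other in the barrier, for each solvent.

By charge is meant the IAO charge.

The named atoms are the ring carbons C1, C3, C7 and C8 and the hydrogens H1 and H8; at them H1-C1 and C8-H8 break, H1-H8 forms, C1-C3 rises to a double bond, C7-C8 rises to a double bond, and C3-C7 drops to a single bond.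

At the transition state the named atoms bear 0.40 e less charge, signs aside, than at the reactant end of the path.

In every 100 steps computed alike whose named atoms bear over 0.10 e less charge, signs aside, at the transition state, acetonitrile in the conductor-like model lowers the barrier in 31, raises it in 31 and leaves it about the same in 38: this step belongs to the 31 with the lower barrier; in SMD acetonitrile leaves this step's barrier about the same.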